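Problem. Take the rearrangement `[H]/N=[C:4](/[N:6]=[C:1](\C)N)[C:7](C)=O>>C[C:7](=O)[C:1](C)(N)[N:6]=[C:4]=N`, in which the reactant `[H]/N=C(/N=C(\C)N)C(C)=O` gives the single product `CC(=O)C(C)(N)N=C=N`. How high is the barrier, and where does the transition state sit between the two sides? The convention for the answer: the level is B3LYP-D3/TZVP in the gas phase and the energies are given in electronic energy, unless something else is named; a barrier is counted from the reactant as the data set optimised it on its own. The RGD1 data set gives the energies, at B3LYP-D3/TZVP; ours, on the set's geometries, are the bond orders and charges, at B3LYP-D3(BJ)/def2-SVP; the set assigned the saddle point to this reaction with a trained classifier, and it reports no path followed from it at a DFT level.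

Solution. Read the structures as drawn. In the reactant the acetyl carbon C7 is bonded to C4, C4 is bonded to N6, and N6 is double bonded to C1, which carries a methyl group and an amino group. In the product C7 is bonded to C1, and C1 has four single bonds: to its methyl group, to its amino group, to C7 and to N6. C4 is then double bonded to both of its nitrogens. So C7-C1 forms and C4-C7 breaks. C4-N6 rises to a double bond and C1-N6 drops to a single bond. No hydrogen changes its place. The reacting atoms C4, N6, C1 and C7 make a ring of four atoms at the transition state.

What would one expect for the barrier? The forecaster reasoned that the amino group on C1 would help that carbon take up the carbonyl carbon, and that the carbonyl oxygen could carry charge while C7 bridges. The forecaster argued that a shift of carbon within a four-atom array would be geometrically awkward, and that the conjugation of the reactant would be partly lost at the transition state. Weighing these, it expected a high barrier.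

What would one expect for the geometry? The forecaster pictured C7 roughly symmetrically between its two partners, with both bonds expected to be stretched. It thought the bond to C4 should be the shorter of the two because the transition state would lean toward the conjugated reactant.

Now the energies. For the forward direction the calculation gives an 85.7 kcal/mol barrier in electronic energy at B3LYP-D3/TZVP in the gas phase (above the reactant as the data set optimised it on its own). On the barrier: the blind forecast of 40.0 kcal/mol for the barrier in electronic energy at B3LYP-D3/TZVP in the gas phase (above the reactant as the data set optimised it on its own) lies 45.7 kcal/mol under the calculated value. For the two sides the calculation gives a reaction energy in electronic energy at B3LYP-D3/TZVP in the gas phase (between the molecules of the two sides, each as the data set optimised it on its own) that comes to 11.4 kcal/mol. The way back has a 74.3 kcal/mol reverse barrier in electronic energy at B3LYP-D3/TZVP in the gas phase (above the product as the data set optimised it on its own).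

Next the geometry of the four-atom ring. The calculation gives lengths of 2.00 Å for C7-C1 and 1.96 Å for C4-C7 at the transition state. On the forming bond: the forecast of 2.15 Å for C7-C1 is 0.15 Å longer than the calculated value and counts as a hit. On the breaking bond: the forecast of 2.05 Å for C4-C7 is 0.09 Å longer than the calculated value and counts as a hit.

How far has each bond changed at the saddle point? A note on terms: by bond order is meant the Wiberg bond order in the IAO basis, by charge the IAO charge, at B3LYP-D3(BJ)/def2-SVP on the data set's geometries. For the two bonds to the acetyl carbon the calculation gives a bond order of 0.40 for C7-C1 at the transition state and a bond order of 0.39 for C4-C7. As shares of the change: C7-C1 has made 44% of its change in bond order, and C4-C7 has made 57% of its change in bond order. The two bonds at N6 come out with a bond order of 1.45 for C4-N6 and a bond order of 1.19 for C1-N6. For the position of the saddle point: on average the two forming and breaking bonds stand at 51% of their change in bond order, and the transition state is central.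

The answer: a barrier of 85.7 kcal/mol in electronic energy at B3LYP-D3/TZVP in the gas phase (above the reactant as the data set optimised it on its own); a central transition state.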